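Let us begin with what the forecaster could see: the structures of the two reactants, the bonds that change, the level, the medium and what was asked. It could see no number of the calculation.

We write the reaction on the board: `c1(OC)c[c:3](cc(c1/C=N/NC(=O)Nc1ccccc1)OC)[O-:7].c1c(ccc([CH2:9][Br:1])c1)F>>c1(ccc([CH2:9][O:7][c:3]2cc(OC)c(/C=N/NC(=O)Nc3ccccc3)c(OC)c2)cc1)F.[Br-:1]`

The change drawn is a substitution of halide by an aryloxide.

On the left, O7 sits on the ring carbon C3 and bears the negative charge, and the ring also carries two methoxy groups. In the other reactant, C9 joins Br1 to a ring with a fluorine in the para position. Between the two sides O7-C9 forms and C9-Br1 breaks, and in the products bromide stands alone.

Let us retell how the forecaster reasoned from these drawings. The forecaster reasoned that O7 would attack C9 while bromide left. It assumed that the barrier would be counted from a strongly bound pair of anion and benzyl bromide. The forecaster thought that the charge on O7 would spread into the ring and on into the conjugated hydrazone unit. That spread should leave the anion moderately nucleophilic and somewhat less reactive than a simple alkoxide. The two methoxy groups were expected to add little donation. The forecaster thought that acidic hydrogens of the side chain could fold toward the electrophile, and that this would raise the barrier slightly. On the other partner, C9 was expected to be unhindered, and the ring was expected to stabilize the flattened transition state. The para fluorine was thought to have little net effect. Bromide should be a good leaving group. The forecaster concluded with one figure for the barrier. It expected C9-Br1 to be moderately stretched at the saddle point, and it expected O7-C9 to remain long there.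

Now we turn to the calculation.

A neural network potential named OrbMol v2 produced both energies and geometries.

Numbers mean gas-phase electronic energy, counted from the complex of the two partners, save where noted.

How high is this step? We find a barrier of 14.8 kcal/mol. The path was followed from one initial conformer.

The blind guess of 13.0 kcal/mol for the barrier proved 1.8 kcal/mol too low.

Next we look at the atoms around C9, where the optimised structure shows an angle O7-C9-Br1 of 165° in the transition state.

The charges and the Wiberg bond orders come from GFN2-xTB.

The two bonds at C9 carry a bond order of 0.29 for O7-C9 in the transition state and a bond order of 0.47 for C9-Br1. For the link between the ring and the oxygen we note a bond order of 1.33 for C3-O7.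

That leaves the lengths, one bond at a time. For the new bond we write down an O7-C9 distance of 1.43 Å at the product end and an O7-C9 distance of 2.06 Å in the transition structure.

The guess of 2.02 Å for O7-C9 was 0.04 Å too short.

For the bond that breaks, the board gets a C9-Br1 distance of 1.98 Å in the path's first minimum and a C9-Br1 distance of 2.48 Å in the transition structure.

The forecast of 2.35 Å for C9-Br1 came out 0.13 Å too short. The potential imitates ωB97M-V/def2-TZVPD.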